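`C/[N:9]=[N+:6](\C)[N-:7]C(=O)C(F)(F)F.[CH:3]#[CH:2]>>C[N:9]1[N:6](C)[N:7](C(=O)C(F)(F)F)[CH:2]=[CH:3]1`

`C/[N:9]=[N+:6](\C)[N-:7]c1ccccc1Cl.[CH:3]#[CH:2]>>C[N:9]1[N:6](C)[N:7](c2ccccc2Cl)[CH:2]=[CH:3]1`

Read from left to right, both reactions drawn here are of one class: each is a 1,3-dipolar cycloaddition of an azimine to an alkyne.

The single change between the two structures is the group on N7: a trifluoroacetyl group in the trifluoroacetyl member, a 2-chlorophenyl group in the 2-chlorophenyl member. The trifluoroacetyl group is attached through its carbonyl carbon, which also carries a trifluoromethyl group. The 2-chlorophenyl group is attached through a benzene ring carbon, and the chlorine stands on the adjacent ring carbon. N7 is one of the reacting atoms and gains a bond in the reaction. Everything else is common to both members. The azimine holds a chain of three nitrogen atoms, N9, N6 and N7. N9 carries a methyl group and a double bond to N6; N6 carries the second methyl group and a formal positive charge; N7 carries the formal negative charge. The partner is acetylene, with C3 and C2 joined by a triple bond and one hydrogen on each. Two bonds form, N9-C3 and N7-C2, and none breaks as drawn. N9-N6 drops to a single bond, and C3-C2 becomes a double bond. Each product is a neutral five-membered ring of N9, N6, N7, C2 and C3, with methyl groups on N9 and N6 and the varied group on N7.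

Two barriers that lie 1.0 kcal/mol or less apart count as too close to call; both members' barriers are counted from the separated molecules; all barriers here come from one level, B3LYP-D3(BJ)/def2-SVP, in the gas phase; each structure is optimised at B3LYP-D3(BJ)/def2-SVP, and the harmonic frequencies are computed on it at the same level; for the free energies every molecule counts as an ideal gas at 1 atm and 298.15 K; from two separated molecules a barrier in free energy also counts the free motion that is lost when the two move as one at the saddle point, which the electronic energy leaves out.

The barriers in electronic energy are 6.5 kcal/mol for the trifluoroacetyl member and 17.6 kcal/mol for the 2-chlorophenyl member; the gap is 11.1 kcal/mol, and the lower barrier is the trifluoroacetyl member's.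

The trifluoroacetyl member's barrier stands at 18.8 kcal/mol and the 2-chlorophenyl member's at 29.1 kcal/mol in free energy; the gap is 10.3 kcal/mol, and the lower barrier is the trifluoroacetyl member's.

The barriers move by +12.3 kcal/mol for the trifluoroacetyl member and by +11.5 kcal/mol for the 2-chlorophenyl member between electronic energy and free energy; with its sign, as the 2-chlorophenyl member's barrier less the trifluoroacetyl member's, the gap reads +11.1 kcal/mol and then +10.3 kcal/mol: a move of 0.8 kcal/mol.

Across 532 counted pairs of 359 reactions in this class, by size, the median move is 13.1 kcal/mol for a barrier and 0.5 kcal/mol for a gap, and eight gaps of ten move by 1.0 kcal/mol or less; among the 355 pairs with a called gap in electronic energy the order is the same in free energy for 315, the other way round for 1 and too close to call for 39; the count takes in this pair too.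

Should a further pair of this class come up, the gap in free energy is estimated as the gap in electronic energy, plus or minus 1.0 kcal/mol in eight cases of ten; a single barrier is another matter: its median move, 13.1 kcal/mol, is at least twice the gap's, 0.5 kcal/mol; how true the harmonic treatment is lies outside these numbers.

Worked on this pair: a move of 0.8 kcal/mol, within the allowance of 1.0 kcal/mol; and the order stands: the lower barrier is the trifluoroacetyl member's in electronic energy and in free energy.

How often such an estimate holds was counted on some computed cases of the class; for further cases it may hold less often.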